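`CC(=O)N(C)[c:1]1[n:10][n:2][cH:8][n:7][n:3]1.[CH:6]#[CH:9]`

Let's start with what you can read straight off the drawing. One partner is a six-membered ring of four nitrogens and two carbons. Now look at those two carbons. C1 carries an amide nitrogen, and that nitrogen bears a methyl group and an acetyl group; C8 carries only a hydrogen. N3 and N10 flank C1, while N2 and N7 flank C8. The other partner is a bare alkyne, C6 and C9, with one hydrogen on each carbon. Here is the step as drawn: `CC(=O)N(C)[c:1]1[n:10][n:2][cH:8][n:7][n:3]1.[CH:6]#[CH:9]>>CC(=O)N(C)[C@:1]12[N:10]=[N:2][C@H:8]([N:7]=[N:3]1)[CH:9]=[CH:6]2`. As drawn, from left to right, this step is a Diels-Alder reaction of an azine with an alkyne.

What has to change? Two bonds form, C1-C6 and C8-C9, and a new two-carbon bridge joins C1 to C8. In the drawn product N3-N7 and N10-N2 are double bonds, and C6-C9 is a double bond as well.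

What might you predict from the structures alone? The forecaster reasoned, mistakenly, that the amide nitrogen would push electron density into C1 and leave C8 the more electrophilic ring carbon; a π donor on C1 in fact sends its density to the flanking nitrogens and to the far carbon, C8. From that mistaken premise it expected C8-C9 to change before C1-C6. The forecaster pictured a single transition state with both new bonds partly formed and no intermediate along the way. Because the alkyne carries no activating group, the transition state should stand near the middle of the path. The forecaster reasoned that the two new carbon-carbon bonds would keep the barrier within bounds.

Now walk the path. Throughout, the level is B3LYP-D3(BJ)/def2-SVP in the gas phase, the energies are given in electronic energy and a barrier is counted from the complex of the two partners, unless something else is named. Also, the bond orders are of Wiberg's kind, in the IAO basis.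

Where does the transition state lie? The transition state lies at 42% of the stretch of the path in which the bonds change. Watch C1-C6 and C8-C9 at that point: 42% of the way along the stretch of the path in which the bonds change, the electronic energy at B3LYP-D3(BJ)/def2-SVP in the gas phase lies 20.1 kcal/mol above the complex of the two partners; C1-C6 measures 2.22 Å (bond order 0.29), C8-C9 measures 2.06 Å (0.38).

How high is that saddle? The calculation gives a barrier of 22.4 kcal/mol at ωB97M-V/def2-TZVP//B3LYP-D3(BJ)/def2-SVP in the gas phase, in electronic energy, above the complex of the two partners. The path itself shows a barrier of 20.1 kcal/mol at B3LYP-D3(BJ)/def2-SVP in the gas phase, in electronic energy, above the complex of the two partners. The blind forecast of 22.0 kcal/mol for the barrier in electronic energy above the complex of the two partners at B3LYP-D3(BJ)/def2-SVP in the gas phase lies 1.9 kcal/mol over the calculated value and counts as a hit.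

On the place of the saddle, the blind forecast that the transition state would be central does not hold: at the transition state the two forming bonds stand, on average, at 32% of their change in bond order; under 40% counts as early and over 60% as late, so it is early; the per cent of the stretch measures something else, the place on the way. The blind forecast that the path would run in one stage holds: the path runs in one stage.

Do C1-C6 and C8-C9 change together or one after the other? C1-C6 has made half of its change by 59% of the stretch of the path in which the bonds change, and C8-C9 has made half of its change by 51% of that stretch. The blind forecast that C8-C9 would change before C1-C6 along the path has the numbers leaning for it: they put C8-C9 ahead, though not by enough on every measure for a firm call.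

Take C1-C6 and C8-C9 once more. 98% of the way along the stretch of the path in which the bonds change, the electronic energy at B3LYP-D3(BJ)/def2-SVP in the gas phase lies 25.4 kcal/mol below the complex of the two partners; C1-C6 measures 1.59 Å (bond order 0.95), C8-C9 measures 1.52 Å (1.00). At 98% of that stretch the path is not yet at its end: the energy there lies 4.0 kcal/mol above the minimum at the product end of the path. The step comes with a -29.4 kcal/mol reaction energy at B3LYP-D3(BJ)/def2-SVP in the gas phase, in electronic energy, between the minima at the two ends of the path.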